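Which groups sit on the reacting atoms, and what becomes of them? The step as drawn is `C[C:7]1(C[C:3](O)=[O:8])C[CH:2]1[NH2:9]>>[H]/[N:9]=[CH:2]/C[C:7]1(C)C[C:3]1(O)[OH:8]`.

A class here gathers steps in which the same bonds change; in this step a carbon-carbon bond forms, a hydrogen-oxygen bond forms, a carbon-carbon bond breaks, a hydrogen-nitrogen bond breaks, a carbon-nitrogen single bond becomes a double bond and a carbon-oxygen double bond becomes a single bond; its fellow members are steps that start from one molecule, from a public data set, recomputed here. The class takes in which changing bonds share an atom and leaves out all else in a structure; in size the members go up to 10 non-hydrogen atoms.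

What does the reactant carry at these atoms? It is a three-membered carbon ring made of C7, C2 and an unlabelled methylene carbon. C7 bears a methyl group and a side chain: a methylene carbon joined to the carboxylic acid carbon C3, which holds the carbonyl oxygen O8 and a hydroxyl group. C2 bears one hydrogen and the amino group, whose nitrogen N9 holds H9 and a second hydrogen.

Which bonds change between these atoms? The ring bond C7-C2 breaks, and C7-C3 forms. The N9-H9 bond breaks and O8-H9 forms, with H9 bound to nitrogen in the reactant and to oxygen in the product. C2-N9 rises to a double bond, and C3-O8 drops to a single bond.

What is new in the product, `[H]/[N:9]=[CH:2]/C[C:7]1(C)C[C:3]1(O)[OH:8]`? A new three-membered carbon ring closes through C7-C3, made of C7, C3 and the side-chain methylene carbon. C3 now bears two hydroxyl groups, one of them made of O8 and H9. C2 now bears one hydrogen, the double bond to N9 and the methylene carbon of the opened ring, which links it to C7. N9 now bears one hydrogen.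

B3LYP-D3(BJ)/def2-SVP for energies, geometries and harmonic frequencies alike, an ideal gas at 298.15 K and 1 atm; in this class one molecule passes through the saddle point, and barriers count from the minimum at the reactant end of the path. From electronic to Gibbs free energy a barrier adds three changes: zero-point energy, thermal enthalpy, and entropy times minus the temperature. -2.9 kcal/mol: that is the correction of this step, whose barrier is 50.3 kcal/mol in electronic energy and 47.4 kcal/mol in free energy.

53 steps counted for the class: a median correction of -2.5 kcal/mol, four in five between -3.8 kcal/mol and -1.2 kcal/mol; this step's correction lies inside that range. For a further step of the class: its electronic barrier less 2.5 kcal/mol, margin 1.3 kcal/mol: enough in at least four of five counted steps. The rule's answer for this step is 47.8 kcal/mol, the calculated barrier 47.4 kcal/mol; they part by 0.4 kcal/mol: inside the margin.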